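Look first at what the drawing gives you: `c1cncc([C:7]2=[CH:6][C@H:4]3O[C@@H:3]2[CH:8]=[CH:2]3)c1`. The core is a ring of six carbons with one oxygen bridging across it. That oxygen joins the two bridgehead carbons, C3 and C4, and each of them carries one hydrogen. Two carbon pairs link the bridgeheads. One pair is C7 and C6, joined by a double bond, with C7 bonded to C3 and C6 bonded to C4. The other pair is C8 and C2, also joined by a double bond, with C8 bonded to C3 and C2 bonded to C4. What sits on these atoms? The pyridine ring sits on C7, right next to the bridgehead C3, and C6, C8 and C2 each carry a hydrogen.

Which bonds can go? The oxygen bridge stays on both paths, and the molecule can shed either carbon pair. Path 1 breaks C3-C7 and C4-C6: `c1cncc([C:7]2=[CH:6][C@@H:4]3O[C@H:3]2[CH:8]=[CH:2]3)c1>>o1[cH:3][cH:8][cH:2][cH:4]1.c1cncc([C:7]#[CH:6])c1`. Here C6 and C7 leave with the pyridine ring as `[CH:6]#[C:7]c1cccnc1`. C6-C7 becomes the triple bond of that molecule. The other four carbons stay with the oxygen as `[cH:2]1[cH:8][cH:3]o[cH:4]1`. In that ring, C3-C8 and C2-C4 rise to double bonds and C8-C2 drops to a single bond. Path 2 breaks C3-C8 and C4-C2: `c1cncc([C:7]2=[CH:6][C@H:4]3O[C@@H:3]2[CH:8]=[CH:2]3)c1>>[CH:2]#[CH:8].c1cncc(-[c:7]2[cH:3]o[cH:4][cH:6]2)c1`. Now C2 and C8 leave as `[CH:2]#[CH:8]`, and C2-C8 becomes its triple bond. The pyridine ring stays on the oxygen ring of `c1cncc(-[c:7]2[cH:6][cH:4]o[cH:3]2)c1`. In that ring, C3-C7 and C6-C4 rise to double bonds and C7-C6 drops to a single bond. The reactants drawn for path 1 and path 2 are mirror images, but either enantiomer can take either path.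

What would you guess from the structures alone? The forecaster reasoned that the bond to the better conjugated carbon would lengthen first on path 1. It argued that the pyridine ring on C7 would spread out the partial radical or dipolar character there. It reasoned that the ring would stay conjugated with the new triple bond throughout path 1. The forecaster thought that the ring would help less on path 2, where it would stand off the breaking bonds. It reasoned that the leaving acetylene would have no substituent to stabilise it. The forecaster expected that path 1 would have the lower barrier.

What follows is electronic energy at ωB97M-V/def2-TZVP on geometries from B3LYP-D3(BJ)/def2-SVP in the gas phase wherever nothing else is named, with each barrier counted from the reactant at its lowest located minimum. On the two barriers, the blind forecast that path 1 would have the lower barrier does not hold: the barrier in electronic energy above the reactant at its lowest located minimum at ωB97M-V/def2-TZVP//B3LYP-D3(BJ)/def2-SVP in the gas phase on path 1, 41.9 kcal/mol, and that on path 2, 41.8 kcal/mol, are about the same.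

Now follow each path up to its saddle point. Bond orders are Wiberg bond orders in the IAO basis, at B3LYP-D3(BJ)/def2-SVP. Take the two breaking bonds of path 1. C3-C7 at the transition state of path 1, 2.39 Å, is longer than C4-C6, 1.93 Å. How far has each of them come? C3-C7 stands at 70% of its change in bond order at the transition state of path 1, and C4-C6 stands at 47% of its change in bond order. Put in one line, at the transition state of path 1, C4-C6 is less advanced than C3-C7.

Ask the same two questions of path 2. C3-C8 at the transition state of path 2, 2.10 Å, is shorter than C4-C2, 2.23 Å. For the change in bond order, C3-C8 stands at 57% of its change in bond order at the transition state of path 2, and C4-C2 stands at 63% of its change in bond order.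

Set the two barriers side by side. The barrier in electronic energy above the reactant at its lowest located minimum at ωB97M-V/def2-TZVP//B3LYP-D3(BJ)/def2-SVP in the gas phase of path 2 and that of path 1 lie 0.1 kcal/mol apart, which counts as about the same. Path 2 and path 1 lie too close to name a winner.

Where do the saddle points stand along the way from reactant to products? The transition state is central in both paths.

And what about the separated products? The reaction energy in electronic energy between the separate, relaxed molecules of the two sides at ωB97M-V/def2-TZVP//B3LYP-D3(BJ)/def2-SVP in the gas phase on path 2, 16.3 kcal/mol, is higher than that on path 1, 14.2 kcal/mol.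

How far does the gap between the barriers hang on the method? The barrier in electronic energy above the reactant at its lowest located minimum at B3LYP-D3(BJ)/def2-SVP in the gas phase on path 2, 37.0 kcal/mol, is higher than that on path 1, 35.0 kcal/mol.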